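Start with the drawing: `COC[C:5]1=[CH:2][C:1](=O)[C@@H:4]1C#N>>COC/[C:5]([CH:2]=[C:1]=O)=[CH:4]/C#N`. The starting material is a ring of four carbons, and one of them is a ketone carbon. C1 carries the carbonyl oxygen. Its neighbour C2 bears one hydrogen and is double-bonded to C5. C5 carries the methoxymethyl group. C4 sits between C5 and C1, and it bears the cyano group and one hydrogen. Reading across the arrow, C1-C4 breaks, C1-C2 rises to a double bond, C5-C4 rises to a double bond and C2-C5 drops to a single bond. The open chain ends in the ketene unit at C1 and C2, with the cyano group on C4 and the methoxymethyl group on C5.

The step drawn here, read from left to right, is an electrocyclic ring opening of a cyclobutenone to a vinylketene.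

The forecaster reasoned that the cyano group on C4 should ease the opening by spreading the electron density developing there. The forecaster judged the methoxymethyl group on C5 to be a mild donor of small effect. It expected a barrier somewhat below that of unsubstituted cyclobutenone. The forecaster thought that losing the ring would help the energy balance. It reasoned that a ketene would be a less stable carbonyl type. It argued that a carbon-carbon sigma bond would be traded for a pi bond. The forecaster assumed that these effects would nearly cancel in the unsubstituted ring. It reasoned that conjugation of the cyano group through the new double bond to the ketene should help the product. The forecaster concluded that the step would be slightly uphill and nearly thermoneutral.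

The first question is how high the climb from the ring to the open chain is. Unless something else is named, an energy here is an electronic energy at ωB97M-V/def2-TZVP on geometries from B3LYP-D3(BJ)/def2-SVP in the gas phase, and a barrier is counted from the minimum at the reactant end of the path. The ring opening has a barrier in electronic energy above the minimum at the reactant end of the path at ωB97M-V/def2-TZVP//B3LYP-D3(BJ)/def2-SVP in the gas phase that comes to 23.5 kcal/mol. On the height of that climb, the blind forecast of 26.0 kcal/mol for the barrier in electronic energy above the minimum at the reactant end of the path at ωB97M-V/def2-TZVP//B3LYP-D3(BJ)/def2-SVP in the gas phase was 2.5 kcal/mol too high.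

The same saddle point can be quoted as several numbers, all correct, once the level changes. Keeping the structures of the saddle point and of the minima on both sides as B3LYP-D3(BJ)/def2-SVP gave them, the barrier in electronic energy above the minimum at the reactant end of the path in the gas phase is 20.5 kcal/mol at B3LYP-D3(BJ)/def2-SVP, 20.6 kcal/mol at B3LYP-D3(BJ)/6-31G(d), 23.2 kcal/mol at M06-2X/6-311+G(d,p), 21.5 kcal/mol at PBE0-D3(BJ)/def2-TZVP and 23.5 kcal/mol at ωB97M-V/def2-TZVP.

Now the shifts, one level at a time. Set against B3LYP-D3(BJ)/def2-SVP, B3LYP-D3(BJ)/6-31G(d)//B3LYP-D3(BJ)/def2-SVP moves the barrier, counted from the minimum at the reactant end of the path, by 0.1 kcal/mol, which counts as about the same, both in electronic energy in the gas phase. Next, set against B3LYP-D3(BJ)/def2-SVP, PBE0-D3(BJ)/def2-TZVP//B3LYP-D3(BJ)/def2-SVP moves the barrier, counted from the minimum at the reactant end of the path, by 1.0 kcal/mol, which counts as about the same, both in electronic energy in the gas phase. And set against B3LYP-D3(BJ)/def2-SVP, M06-2X/6-311+G(d,p)//B3LYP-D3(BJ)/def2-SVP raises the barrier, counted from the minimum at the reactant end of the path, by 2.6 kcal/mol, both in electronic energy in the gas phase.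

The last question is where the step leads. The opening has a -10.1 kcal/mol reaction energy in electronic energy between the minima at the two ends of the path at B3LYP-D3(BJ)/def2-SVP in the gas phase. It also has a -6.6 kcal/mol reaction energy in electronic energy between the minima at the two ends of the path at ωB97M-V/def2-TZVP//B3LYP-D3(BJ)/def2-SVP in the gas phase. The blind forecast of 1.0 kcal/mol for the reaction energy in electronic energy between the minima at the two ends of the path at ωB97M-V/def2-TZVP//B3LYP-D3(BJ)/def2-SVP in the gas phase was 7.6 kcal/mol too high.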